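Look at what sits around the reacting atoms in `C=[C:8](C)[CH:7](O)[CH2:1][N:3](C)C>>O[CH:7]=[CH2:1].C=[C:8](C)[N:3](C)C`. C7 carries a hydroxyl group and stands between C8 and C1. C8 carries a methyl group and a methylene end joined to it by a double bond. C1 is a methylene group, and it links C7 to N3. N3 carries two methyl groups, which makes it a tertiary amine nitrogen. Now read off what has to change. N3-C8 forms, C7-C8 breaks, C1-N3 breaks, and C7-C1 rises to a double bond. Follow the atoms across the arrow. One molecule holds C1, C7 and the hydroxyl group. The other holds C8, its methyl group, its methylene end and the dimethylamino nitrogen. The four atoms C1, C7, C8 and N3 form a ring of four atoms at the transition state.

What would you forecast from this alone? Here is how a blind forecaster reasoned. The forecaster reasoned that a four-center shift of this kind would get no orbital help. It expected the barrier to come from single bonds being stretched almost to breaking before anything would pay back. The forecaster argued that the lone pair on N3 should make C1-N3 the bond most prone to stretch. It thought that loosening C1-N3 would cost less than cleaving C7-C8 between two plain carbons. The forecaster expected C1-N3 to be stretched already before C7-C8 would let go. The single transition state should sit in the middle of the path. The motion should come in two stages: the carbon-nitrogen bond would loosen, and then the cleavage of C7-C8 and the making of N3-C8 would run together.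

Now walk along the path with the calculation. Unless something else is named, an energy here is an electronic energy at B3LYP-D3(BJ)/def2-SVP in the gas phase, and a barrier is counted from the minimum at the reactant end of the path. The bond orders are of Wiberg's kind, in the IAO basis. You need to watch three bonds: N3-C8, C7-C8 and C1-N3. For each one, take its length and its bond order. At 1% of the stretch of the path in which the bonds change the electronic energy at B3LYP-D3(BJ)/def2-SVP in the gas phase is 23.8 kcal/mol above the minimum at the reactant end of the path, with N3-C8 at 2.16 Å (bond order 0.12), C7-C8 at 1.54 Å (0.97), C1-N3 at 1.46 Å (0.99).

Do the bonds change together or one after the other? Along the path C7-C8 lags behind N3-C8, and along the path C1-N3 lags behind N3-C8. Where does each bond reach the middle of its change? N3-C8 is half changed at 33% of the stretch of the path in which the bonds change, C7-C8 is half changed at 57% of that stretch, and C1-N3 is half changed at 65% of that stretch. On the sequence of the two breaking bonds, the blind forecast that C1-N3 would change before C7-C8 along the path has the numbers leaning against it: they put C7-C8 ahead, though not by enough on every measure for a firm call. And what is the overall shape of the path? The forecast that the path would run in two stages does not hold: the path has a single stage.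

Next, find the saddle point on this stretch. Where does it lie? The transition state lies at 63% of the stretch of the path in which the bonds change. As for its place along the path, the blind forecast that the transition state would be central holds: judged by how far the bond changes have come, the transition state is central. Now compare the forming bond with one of the breaking bonds at that same spot. At the transition state, N3-C8 is further along than C1-N3.

How high is that saddle point? The calculation puts it at a barrier of 74.7 kcal/mol in electronic energy above the minimum at the reactant end of the path at B3LYP-D3(BJ)/def2-SVP in the gas phase. Right beside it stands a barrier of 77.2 kcal/mol in electronic energy above the minimum at the reactant end of the path at ωB97M-V/def2-TZVP//B3LYP-D3(BJ)/def2-SVP in the gas phase. The blind forecast of 58.0 kcal/mol for the barrier in electronic energy above the minimum at the reactant end of the path at B3LYP-D3(BJ)/def2-SVP in the gas phase came out 16.7 kcal/mol too low.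

Now go past the saddle point, to the far part of the stretch, and look at the same three bonds again. What is left of the two bonds that break? At 97% of the stretch of the path in which the bonds change the electronic energy at B3LYP-D3(BJ)/def2-SVP in the gas phase is 40.8 kcal/mol above the minimum at the reactant end of the path, with N3-C8 at 1.42 Å (bond order 1.07), C7-C8 at 2.49 Å (0.03), C1-N3 at 2.28 Å (0.04).

How far is left? The point at 97% of that stretch is not the path's end: its energy stands 34.8 kcal/mol above the minimum at the product end of the path. The calculation gives a 6.0 kcal/mol reaction energy in electronic energy between the minima at the two ends of the path at B3LYP-D3(BJ)/def2-SVP in the gas phase.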